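`COc1ccc([CH:6]=[N+:5]=[N-:2])cc1.FC(F)(F)OC[C:9]#[CH:7]`

Let us draw the ring of five atoms in which the bonds change, going round it from C6 through N5, N2 and C9 to C7 and back to C6. Three of these atoms belong to one reactant and two to the other, and the step we write on the board is `COc1ccc([CH:6]=[N+:5]=[N-:2])cc1.FC(F)(F)OC[C:9]#[CH:7]>>COc1ccc([C@@H:6]2[N:5]=[N:2][C:9](COC(F)(F)F)=[CH:7]2)cc1`.

As drawn, from left to right, this step is a 1,3-dipolar cycloaddition of a diazo compound to an alkyne.

Let us go over the left side. In the diazo reactant, C6 carries one hydrogen and a benzene ring, and that ring has a methoxy group at the position opposite C6. C6 is joined by a double bond to N5, which bears the formal positive charge, and N5 is joined to N2, which bears the formal negative charge. In the alkyne, C7 is the carbon with the hydrogen, and C9 is the carbon that holds a methylene group; an oxygen links that methylene to the trifluoromethyl group.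

Now the right side. Two bonds form, C6-C7 and N2-C9, and they close the ring. C6-N5 drops to a single bond. C7-C9 is a triple bond on the left and a double bond on the right. In the drawing, N5 and N2 stand joined by a double bond on both sides, and the formal charges are gone. C6 is now a ring carbon with four single bonds.

The drawing stops there. The path from the reactant end to the product end belongs to the calculation, and we follow it along. Two conventions go on the board now. The level is B3LYP-D3(BJ)/def2-SVP in the gas phase, the energies are given in electronic energy and a barrier is counted from the complex of the two partners, unless something else is named. Also, the bond orders are of Wiberg's kind, in the IAO basis.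

We keep our eyes on two pairs of atoms, C6 with C7 and N2 with C9. Once 25% of the stretch of the path in which the bonds change lies behind, the electronic energy at B3LYP-D3(BJ)/def2-SVP in the gas phase has come to 14.3 kcal/mol above the complex of the two partners; C6-C7 measures 2.28 Å (bond order 0.24), N2-C9 measures 2.41 Å (0.17).

How high is the saddle point on this path? Our path carries a barrier that comes to 14.6 kcal/mol above the complex of the two partners, in electronic energy at B3LYP-D3(BJ)/def2-SVP in the gas phase, and beside it stands a barrier that comes to 16.2 kcal/mol above the complex of the two partners, in electronic energy at ωB97M-V/def2-TZVP//B3LYP-D3(BJ)/def2-SVP in the gas phase.

Where does the transition state lie? 31% of the stretch of the path in which the bonds change lies before the transition state.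

And by the bond orders, is it early or late? Early or late is judged here by the bond orders: on average the two forming bonds have come 26% of their way at the transition state (early under 40%, late over 60%), which makes it early; the place on the way, in per cent of the stretch, is a second measure. The path has a single stage.

We go back to the same two pairs of atoms, C6 with C7 and N2 with C9. Once 75% of the stretch of the path in which the bonds change lies behind, the electronic energy at B3LYP-D3(BJ)/def2-SVP in the gas phase has come to 14.7 kcal/mol below the complex of the two partners; C6-C7 measures 1.64 Å (bond order 0.91), N2-C9 measures 1.90 Å (0.73).

At 75% of that stretch the path is not yet at its end: the energy there lies 32.4 kcal/mol above the minimum at the product end of the path. The step as a whole has a -47.1 kcal/mol reaction energy between the minima at the two ends of the path, in electronic energy at B3LYP-D3(BJ)/def2-SVP in the gas phase.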